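`C=C[C:7]#[N+:8][O-:4].CC(=O)O[CH:3]=[C:2](C)C`

Let us start with the ring of five atoms in which the bonds change at the saddle point: C7, N8 and O4 from one molecule, C2 and C3 from the other. We draw the two reactants side by side. On the left is `C=C[C:7]#[N+:8][O-:4]`, where a vinyl group hangs on C7, N8 carries the formal positive charge and O4 the negative one. On the right is `CC(=O)O[CH:3]=[C:2](C)C`, where C3 bears the acetoxy group and a hydrogen, and C2 bears two methyl groups.

Now we read off what has to happen. C7-C3 forms, and O4-C2 forms. The triple bond C7-N8 drops to a double bond, and C3-C2 drops to a single bond. What we get is `C=C[C:7]1=[N:8][O:4][C:2](C)(C)[C@H:3]1OC(C)=O`, with the vinyl group still on C7 and a stereocentre at C3.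

The saddle point and the minima on both sides are optimised at B3LYP-D3(BJ)/def2-SVP, and every other level we write on the board is a single point on those structures. Here we fix our convention: barriers are counted from the separated molecules; unless something else is named they are given in electronic energy, in the gas phase, at B3LYP-D3(BJ)/def2-SVP.

Here are our questions. What does the barrier of this step become when we keep the structures and change the level? By how much does the number differ, and in which direction?

We take the shifts before the barriers themselves, and we begin with the level whose name lacks the dispersion term. For this step, going from B3LYP-D3(BJ)/def2-SVP to B3LYP/6-31G(d)//B3LYP-D3(BJ)/def2-SVP, in electronic energy in the gas phase, raises the barrier, counted from the separated molecules, by 7.1 kcal/mol. Next we put the dispersion term back into the name while keeping that basis set, and going from B3LYP-D3(BJ)/def2-SVP to B3LYP-D3(BJ)/6-31G(d)//B3LYP-D3(BJ)/def2-SVP, in electronic energy in the gas phase, lowers the barrier, counted from the separated molecules, by 1.2 kcal/mol.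

Now for the barriers themselves, which we write in one line on the board: the barrier in electronic energy above the separated molecules in the gas phase, always with the saddle point and the minima on both sides as optimised at B3LYP-D3(BJ)/def2-SVP, comes to 9.9 kcal/mol at B3LYP-D3(BJ)/def2-SVP, 17.0 kcal/mol at B3LYP/6-31G(d) and 8.7 kcal/mol at B3LYP-D3(BJ)/6-31G(d).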